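The bromo member is drawn as `O=[C:8]=[CH:6]Br.C1COC([CH:5]=[O:4])O1>>O=[C:8]1[C@H:6](Br)[C@H:5](C2OCCO2)[O:4]1`, and the chloro member as `O=[C:8]=[CH:6]Cl.C1COC([CH:5]=[O:4])O1>>O=[C:8]1[C@H:6](Cl)[C@H:5](C2OCCO2)[O:4]1`. The two reactions drawn here belong to one class: read from left to right, each is a [2+2] cycloaddition of a ketene with a carbonyl compound to a beta-lactone. The aldehyde is common to both members: `[O:4]=[CH:5]C1OCCO1`, with C5 as its carbonyl carbon and O4 as its carbonyl oxygen. The aldehyde carbon carries a saturated five-membered ring of three carbons and two oxygens, attached through the ring carbon that stands between the two oxygens. The ketene partner is `O=[C:8]=[CH:6]Br` in the bromo member and `O=[C:8]=[CH:6]Cl` in the chloro member; in each, C8 is the central ketene carbon, bearing the terminal oxygen, and C6 is the carbon at the other end, bearing one hydrogen. In both members two bonds form, C6-C5 and C8-O4, and none breaks outright. C6-C8 drops to a single bond, and C5-O4 drops to a single bond. The one group changed is the halogen on C6: a bromine atom in the bromo member, a chlorine atom in the chloro member. It sits directly on a reacting atom, one end of the new bond C6-C5, and it stays there in the product. Each product is a beta-lactone, a four-membered ring of three carbons and one oxygen. Its ring runs through C8, C6, C5 and O4, with the carbonyl oxygen on C8, the halogen on C6 and the ring from the aldehyde on C5: `O=C1O[C@@H](C2OCCO2)[C@H]1Br` for the bromo member and `O=C1O[C@@H](C2OCCO2)[C@H]1Cl` for the chloro member. Electronic energy and the level B3LYP-D3(BJ)/def2-SVP hold for every barrier here; which barrier is the lower is said only for gaps over 1.0 kcal/mol; no structure is optimised anew in the solvent model: the geometries are the gas-phase ones; the two barriers have one kind of zero: the separated molecules. In the gas phase one finds a barrier of 11.6 kcal/mol for the bromo member and of 10.0 kcal/mol for the chloro member; between the two lies a gap of 1.6 kcal/mol, the chloro member being the lower. In a conductor-like polarizable continuum model of acetonitrile the barrier is 13.3 kcal/mol for the bromo member and 12.1 kcal/mol for the chloro member: the chloro member has the lower one, by 1.2 kcal/mol. The change from the gas phase to the conductor-like model of acetonitrile moves the bromo member's barrier by +1.7 kcal/mol and the chloro member's by +2.1 kcal/mol; the gap, the chloro member's barrier less the bromo member's, goes from -1.6 kcal/mol to -1.2 kcal/mol: a move of 0.4 kcal/mol. Across 455 counted pairs of 355 reactions in this class, 0.9 kcal/mol is the median size of a barrier's move and 0.7 kcal/mol that of a gap's; eight of ten gaps move by 1.5 kcal/mol or less; counted over the 332 pairs whose gap is called in the gas phase: the same order in the conductor-like model of acetonitrile in 306, the other order in 5, too close to call in 21; this pair is one of those counted. If a further pair of this class is in question, the gap in the conductor-like model of acetonitrile is usually found within 1.5 kcal/mol of the gap in the gas phase; a single barrier moves further, though by less than twice as much: 0.9 kcal/mol in the median against 0.7 kcal/mol; how true the continuum model is lies outside these numbers. This pair's own move of the gap, 0.4 kcal/mol, lies within the 1.5 kcal/mol of eight in ten; the order of the two holds, with the chloro member the lower in the gas phase as in the conductor-like model of acetonitrile.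

How often such an estimate holds was counted on some computed cases of the class; for further cases it may hold less often.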